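The drawing shows straight away which groups sit on the atoms that react: `C[CH:4]=[O:5].N/[CH:1]=[CH:9]/O>>C[C@H:4]1[O:5][C@@H:9](O)[C@@H:1]1N`. The steps of one class all share one pattern of changing bonds between the same elements; in this step a carbon-carbon bond forms, a carbon-oxygen bond forms, a carbon-carbon double bond becomes a single bond and a carbon-oxygen double bond becomes a single bond; the members are steps that start from two molecules, taken from a public data set and computed anew. The sorting looks at the changing bonds and at which of them share an atom, at nothing beyond in the molecules; the members hold up to 10 non-hydrogen atoms. One partner is acetaldehyde: the carbonyl carbon C4 carries a methyl group and a hydrogen, and the oxygen O5 is bound to C4 alone. The other partner is a two-carbon alkene with a heteroatom group on each end: C1 carries an amino group and a hydrogen, C9 carries a hydroxyl group and a hydrogen, and the two groups are drawn trans across the double bond. Neither partner has a ring or a formal charge as drawn. Two bonds form between the partners: C4-C1 forms, linking the carbonyl carbon to the carbon with the amino group, and O5-C9 forms, linking the carbonyl oxygen to the carbon with the hydroxyl group. C9-C1 drops to a single bond, and C4-O5 drops to a single bond. What is new in the product is a four-membered ring of three carbons and one oxygen, an oxetane. Its oxygen O5 now bears two carbons, C9 bears two oxygens, and C4, C9 and C1 are each drawn as a stereocentre. Both barriers are electronic energies in the gas phase, counted from the separated molecules, on geometries from B3LYP-D3(BJ)/def2-SVP. This step's barrier is 43.2 kcal/mol at B3LYP-D3(BJ)/def2-SVP and 42.8 kcal/mol at ωB97M-V/def2-TZVP: it moves by -0.4 kcal/mol. Its class, 193 steps computed alike, has a median of +1.0 kcal/mol for that change, with eight of ten from -0.5 kcal/mol to +3.1 kcal/mol: this step lies inside that span. Here the allowance outweighs the class's median move, +1.0 kcal/mol; for a next step computed alike expect the barrier at ωB97M-V/def2-TZVP within 2.1 kcal/mol of its barrier at B3LYP-D3(BJ)/def2-SVP plus the class's median: it held in eight of ten or more of these steps. Left as it stands, this step's 43.2 kcal/mol at B3LYP-D3(BJ)/def2-SVP lies 0.4 kcal/mol from its barrier at ωB97M-V/def2-TZVP; adding the median gives 44.2 kcal/mol and leaves 1.4 kcal/mol: within the allowance; for this one step adding the median widens the miss. This step belongs to the 193 steps counted.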